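`F/[CH:5]=[CH:2]/[CH:1]=[CH2:4].CC[C:6](C=O)=[CH2:7]`

Start with what hangs on the reacting carbons: a fluorine sits on C5 of `F/[CH:5]=[CH:2]/[CH:1]=[CH2:4]`, a formyl group and an ethyl group both sit on C6 of `CC[C:6](C=O)=[CH2:7]`, and C4 and C7 are bare methylene ends. The whole step is drawn as `F/[CH:5]=[CH:2]/[CH:1]=[CH2:4].CC[C:6](C=O)=[CH2:7]>>CC[C@@:6]1(C=O)[C@H:5](F)[CH:2]=[CH:1][CH2:4][CH2:7]1`. Two bonds form, C4-C7 and C5-C6, and a six-membered ring closes. C1-C2 rises to a double bond, while C2-C5, C4-C1 and C7-C6 each drop to a single bond.

As drawn, from left to right, this step is a Diels-Alder reaction.

The forecaster reasoned that the formyl group would speed the reaction. It thought that the fluorine would leave the diene about as reactive as a plain one. It reasoned that C6 would become a quaternary carbon and that this would raise the barrier. It thought that the fluorine on C5 would add repulsion beside that centre. The forecaster concluded that the barrier would sit above that of a simple diene with a simple unsaturated aldehyde. For the overall energy change, the forecaster expected a release of energy because two pi bonds would be traded for two sigma bonds. It reasoned that the loss of conjugation between the carbonyl and the double bond would temper the release, and that the new quaternary centre would do the same. The forecaster expected a small extra gain from fluorine moving off a vinylic carbon onto a saturated one.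

Here the level is ωB97M-V/def2-TZVP//B3LYP-D3(BJ)/def2-SVP in the gas phase, energies are told in electronic energy and a barrier is measured from the separated molecules, save where something else is named. The calculation finds an 18.5 kcal/mol barrier in electronic energy above the separated molecules at ωB97M-V/def2-TZVP//B3LYP-D3(BJ)/def2-SVP in the gas phase. The blind forecast of 21.0 kcal/mol for the barrier in electronic energy above the separated molecules at ωB97M-V/def2-TZVP//B3LYP-D3(BJ)/def2-SVP in the gas phase proved 2.5 kcal/mol too high.

Zero-point energy is the vibrational energy that a molecule keeps even in its lowest state. Counting it brings a 20.3 kcal/mol barrier in electronic energy with zero-point energy above the separated molecules at ωB97M-V/def2-TZVP//B3LYP-D3(BJ)/def2-SVP in the gas phase. Next in line stands a 19.5 kcal/mol barrier in enthalpy above the separated molecules at ωB97M-V/def2-TZVP//B3LYP-D3(BJ)/def2-SVP in the gas phase. For a chemist planning a reaction, the figure to look at is a 33.6 kcal/mol barrier in free energy (harmonic, 1 atm) above the separated molecules at ωB97M-V/def2-TZVP//B3LYP-D3(BJ)/def2-SVP in the gas phase. The low-mode treatment gives a 34.0 kcal/mol barrier in free energy (low modes after Grimme, 1 atm) above the separated molecules at ωB97M-V/def2-TZVP//B3LYP-D3(BJ)/def2-SVP in the gas phase. Changing the standard state gives a 31.7 kcal/mol barrier in free energy (harmonic, 1 M) above the separated molecules at ωB97M-V/def2-TZVP//B3LYP-D3(BJ)/def2-SVP in the gas phase, and with the low-mode treatment a 32.1 kcal/mol barrier in free energy (low modes after Grimme, 1 M) above the separated molecules at ωB97M-V/def2-TZVP//B3LYP-D3(BJ)/def2-SVP in the gas phase.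

A second way of counting has a 16.6 kcal/mol barrier in electronic energy above the complex of the two partners at ωB97M-V/def2-TZVP//B3LYP-D3(BJ)/def2-SVP in the gas phase. The same start yields a 16.3 kcal/mol barrier in enthalpy above the complex of the two partners at ωB97M-V/def2-TZVP//B3LYP-D3(BJ)/def2-SVP in the gas phase. For free energy it yields a 21.3 kcal/mol barrier in free energy (harmonic, 1 atm) above the complex of the two partners at ωB97M-V/def2-TZVP//B3LYP-D3(BJ)/def2-SVP in the gas phase, and with the low-mode treatment a 19.9 kcal/mol barrier in free energy (low modes after Grimme, 1 atm) above the complex of the two partners at ωB97M-V/def2-TZVP//B3LYP-D3(BJ)/def2-SVP in the gas phase.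

How far apart do the two starting points lie in the geometry calculation? The barrier in electronic energy at B3LYP-D3(BJ)/def2-SVP in the gas phase counted from the complex of the two partners and that counted from the separated molecules lie 0.1 kcal/mol apart, which counts as about the same. One caution: in a basis of this size each partner borrows the other's basis functions once the two are close, which lowers the complex and the transition state by a few kcal/mol against the separated molecules (basis-set superposition).

Now to where the step leads. The step ends with a reaction energy that comes to -45.5 kcal/mol in electronic energy between the minima at the two ends of the path at ωB97M-V/def2-TZVP//B3LYP-D3(BJ)/def2-SVP in the gas phase. The geometry calculation has a reaction energy that comes to -41.7 kcal/mol in electronic energy between the minima at the two ends of the path at B3LYP-D3(BJ)/def2-SVP in the gas phase. The two sides also show a reaction energy that comes to -43.6 kcal/mol in electronic energy between the separate, relaxed molecules of the two sides at ωB97M-V/def2-TZVP//B3LYP-D3(BJ)/def2-SVP in the gas phase. The blind forecast of -34.0 kcal/mol for the reaction energy in electronic energy between the separate, relaxed molecules of the two sides at ωB97M-V/def2-TZVP//B3LYP-D3(BJ)/def2-SVP in the gas phase proved 9.6 kcal/mol too high.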